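`COC(=O)C[C:3](C)([CH3:2])[N+:8](C)(C)[O-:1]`

Two methyl groups and the oxygen O1 sit on the nitrogen N8, and N8 is also bonded to C3 in the reaction as drawn: `COC(=O)C[C:3](C)([CH3:2])[N+:8](C)(C)[O-:1]>>COC(=O)C[C:3](C)=[CH2:2].C[N:8](C)[OH:1]`. As drawn, from left to right, this step is a Cope elimination. The reactant `COC(=O)C[C:3](C)([CH3:2])[N+:8](C)(C)[O-:1]` is an amine oxide with a formal positive charge on N8 and a formal negative charge on O1. C3 carries, besides N8, two methyl groups and a methylene group that links it to the carbonyl carbon of a methyl ester. One of these methyl groups holds C2, and H2 is one of the three hydrogens on C2. In this step H2 passes from C2 to O1: H2-C2 breaks and H2-O1 forms. C3-N8 breaks in the same step, and C2-C3 rises to a double bond. One product is the alkene `[CH2:2]=[C:3](C)CC(=O)OC`, where C2 is a methylene end. The other product is the hydroxylamine `C[N:8](C)[OH:1]`, in which O1 bears the former H2 and N8 is a neutral nitrogen. No structure was relaxed in a solvent model: each such model acts on the gas-phase geometries as they are; the zero of every barrier is the reactant at its lowest located minimum; every barrier here is an electronic energy at B3LYP-D3(BJ)/def2-SVP. This step's barrier is 18.7 kcal/mol in the gas phase and 20.6 kcal/mol in a conductor-like polarizable continuum model of toluene; that makes a shift of +1.9 kcal/mol. Across the 86 steps counted in this class, the median of the shifts is +2.4 kcal/mol, and +1.5 kcal/mol to +3.0 kcal/mol is the span of eight in ten; this step is not one of the counted; it lies within that span. As for a further step of this class, the class's rule gives that step's barrier in the conductor-like model of toluene as the one in the gas phase plus 2.4 kcal/mol; the margin on that is 0.9 kcal/mol (so far does the span reach from its median); the margin speaks of the shift alone and leaves open whether the continuum model is right. On the present step 18.7 kcal/mol plus 2.4 kcal/mol comes out at 21.1 kcal/mol; in the conductor-like model of toluene the calculation finds 20.6 kcal/mol; the two lie 0.5 kcal/mol apart, inside the margin; had nothing been added, 1.9 kcal/mol would lie between the two. On the same geometries the more reliable ωB97M-V/def2-TZVP gives this step a gas-phase barrier of 28.2 kcal/mol.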